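On seeing `CO[C:4](=[CH2:1])[O:5][CH2:7]/[CH:2]=[CH:6]/OC(C)=O` beside `CO[C:4]([CH2:1][C@H:6](OC(C)=O)[CH:2]=[CH2:7])=[O:5]`, the forecaster thought of a shift running through a ring of six atoms. What do the drawings alone say? C1, C4, O5, C7, C2 and C6 are the reacting atoms. C1-C6 forms. O5-C7 breaks. C4 carries a methoxy group, C6 an acetoxy group, and in the product C4 and O5 make up an ester carbonyl.

What did the forecaster make of the two substituents? The forecaster reasoned that the methoxy group on C4 would feed the developing carbonyl and would steady positive character at C4 while the allylic carbon-oxygen bond gives way. The barrier should then sit under that of a parent without the methoxy group. The acetoxy group on C6 was expected to count for about nothing either way, perhaps to hold the reaction back slightly. The forecaster concluded that these two influences should set the height of the barrier.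

And the geometry? The forecaster argued that the alkoxy group should make bond breaking easier than bond making. It expected the breaking bond to be stretched beyond a normal single bond, and it expected the forming contact to be still long. On the position of the saddle point the forecaster reasoned that the energy released by the new carbonyl would push it toward the reactant side, but that the extension of both bonds should make it central.

What has to be known before anything else? The shape at the saddle point: in the optimised structure the reacting atoms form a ring of six atoms, a chair, and the path has a single stage. How long is the forming contact there? The saddle point shows C1-C6 measuring 2.47 Å at the transition state, against C1-C6 measuring 1.54 Å at the product end of the path. On that distance, the blind forecast of 2.30 Å for C1-C6 at the transition state was 0.17 Å too short. Now the breaking bond, and where it starts from. The path begins with O5-C7 measuring 1.44 Å at the reactant end of the path, and the saddle point has O5-C7 measuring 1.88 Å at the transition state. The forecast of 1.95 Å for O5-C7 was 0.07 Å too long, which counts as a hit.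

Lengths of two different kinds of bond are awkward to set side by side. A common measure is needed, with its definition: by bond order is meant the Wiberg bond order in the IAO basis, by charge the IAO charge, at B3LYP-D3(BJ)/def2-SVP. On that measure the calculation finds C1-C6 with a bond order of 0.24 at the transition state and O5-C7 with a bond order of 0.46. How much of the journey is that for each? C1-C6 has covered 25% of the way to its product bond order, while O5-C7 has covered 49% of the way to its product bond order. As for the sequence, along the path C1-C6 lags behind O5-C7. The four bonds of the ring that only change their order can be asked the same thing. The carbonyl side has C4-O5 with a bond order of 1.32 at the transition state and C1-C4 with a bond order of 1.49. The allyl side has C7-C2 with a bond order of 1.35 and C2-C6 with a bond order of 1.52. One figure for the spread between the forming bond and the breaking bond is a synchronicity of 0.67 at the transition state. Where on the path does the saddle point stand? On average the two forming and breaking bonds stand at 37% of their change in bond order at the transition state. The blind forecast that the transition state would be central does not hold: the saddle point is early.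

Does oxygen take up charge while its bond to C7 gives way? O5 goes from a charge of -0.37 e on O5 at the reactant end of the path to a charge of -0.44 e on O5 at the transition state.

What remains is energy, and an energy means nothing until its convention is fixed: unless something else is named, an energy here is an electronic energy at M06-2X/def2-TZVP on geometries from B3LYP-D3(BJ)/def2-SVP in the gas phase, and a barrier is counted from the reactant at its lowest located minimum. What does the whole step release? The two ends of the reaction are separated by a reaction energy in electronic energy between the separate, relaxed molecules of the two sides at M06-2X/def2-TZVP//B3LYP-D3(BJ)/def2-SVP in the gas phase that comes to -33.6 kcal/mol. Does a surrounding medium touch the barrier? In the polar case, going from the gas phase to a conductor-like polarizable continuum model of acetonitrile at B3LYP-D3(BJ)/def2-SVP, in electronic energy, lowers the barrier, counted from the reactant at its lowest located minimum, by 1.1 kcal/mol. In the other case, going from the gas phase to a conductor-like polarizable continuum model of toluene at B3LYP-D3(BJ)/def2-SVP, in electronic energy, moves the barrier, counted from the reactant at its lowest located minimum, by 0.6 kcal/mol, which counts as about the same. How much does the height depend on the functional? The answer is a range: on the geometries optimised at B3LYP-D3(BJ)/def2-SVP, the saddle point's and those of the minima on both sides, the barrier in electronic energy above the reactant at its lowest located minimum in the gas phase comes to 19.5 kcal/mol at B3LYP-D3(BJ)/def2-SVP, 18.1 kcal/mol at B3LYP-D3(BJ)/def2-TZVP, 20.8 kcal/mol at PBE0-D3(BJ)/def2-TZVP, 23.8 kcal/mol at ωB97X-D/6-311+G(d,p) and 25.3 kcal/mol at M06-2X/def2-TZVP. For the last of these, the blind forecast of 25.0 kcal/mol for the barrier in electronic energy above the reactant at its lowest located minimum at M06-2X/def2-TZVP//B3LYP-D3(BJ)/def2-SVP in the gas phase was 0.3 kcal/mol too low, which counts as a hit.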